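`C[n:1]1[n:5][n:7][c:9](-c2ccc(Br)o2)[n:3]1`

C9-N7 and N1-N5 are the two bonds to track in `C[n:1]1[n:5][n:7][c:9](-c2ccc(Br)o2)[n:3]1>>C[N-:1][N+:3]#[C:9]c1ccc(Br)o1.[N:5]#[N:7]`. As drawn, from left to right, this step is a loss of dinitrogen from a 2-substituted tetrazole to a nitrile imine. Nothing new gets made as drawn, and both of those bonds break. The reactant is a five-membered ring of four nitrogens and one carbon, running N1, N5, N7, C9, N3 and back to N1. N1 carries the methyl group. C9 carries a furan ring, attached through the furan carbon next to its oxygen; bromine is on the other carbon next to that oxygen. N5 and N7 leave as dinitrogen, and N5-N7 rises to a triple bond. The other product is an open chain running N1, N3, C9, where C9-N3 rises to a triple bond. Note for later: N1 ends up with just the methyl carbon and N3 as neighbours and bears the formal negative charge, while N3 bears the formal positive charge. As its zero a barrier has the reactant at its lowest located minimum; no structure was relaxed in a solvent model: each such model acts on the gas-phase geometries as they are; the level is B3LYP-D3(BJ)/def2-SVP throughout, and the kind of energy is electronic. From the gas phase to a conductor-like polarizable continuum model of toluene this step's barrier goes from 43.7 kcal/mol to 45.6 kcal/mol, a shift of +1.9 kcal/mol with the change of medium. Looking at all 274 counted steps of this class, a median shift of +1.7 kcal/mol is found, and a span of +0.6 kcal/mol to +2.0 kcal/mol for eight of ten; this step is one of the counted; it lies within that span. With a further step of the class in view, the barrier in the conductor-like model of toluene is estimated as the one in the gas phase plus 1.7 kcal/mol, in most cases within 1.1 kcal/mol, the farthest that the span runs from its median; the margin speaks of the shift alone and leaves open whether the continuum model is right; at 1.1 kcal/mol the margin is over half of the median's 1.7 kcal/mol: the rule says which way the barrier shifts rather than how far. Carried out on this step, the rule gives 43.7 kcal/mol plus 1.7 kcal/mol, that is 45.4 kcal/mol; the barrier computed in the conductor-like model of toluene is 45.6 kcal/mol; the gap, 0.2 kcal/mol, lies inside the margin; the barrier in the gas phase, left as it is, lies 1.9 kcal/mol from the value computed in the conductor-like model of toluene.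

How often such an estimate holds was counted on some computed cases of the class; for further cases it may hold less often.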